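A: The forecaster saw the drawn step, `c1(-c2ccccc2)sc(cc1[CH:3]=[O:6])-c1ccc(cc1)Cl.[OH:10][C:4](=O)[C@@H]1CCC[N:1]1[C:11]1=[CH:5]CCCC1>>c1ccc(-c2sc(-c3ccc(Cl)cc3)cc2[C@H:3]([OH:6])[C@@H:5]2CCCC/[C:11]2=[N+:1]2/CCC[C@H]2[C:4](=O)[O-:10])cc1`, with the list of bonds that change, the level, the medium and what was asked. It saw no number of the calculation, neither an energy nor a length.

B: What can anyone read off those structures?

A: The aldehyde carbon C3 of the substrate bonds to C5 of the cyclohexanone proline enamine, so C3-C5 forms. H10 moves from O10 of the carboxylic acid to O6, so O6-H10 forms and H10-O10 breaks. C11-C5 becomes single, N1-C11 becomes double, and O6-C3 turns into a single bond. The product carries a positive charge on N1 and a negative charge on O10. The step is an addition of a proline enamine to an aldehyde.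

B: How did the forecaster reason toward a barrier?

A: It reasoned that the acid would deliver H10 to O6 and that no unsupported charge would develop. It thought the thiophene ring would donate into the carbonyl and make the aldehyde less electrophilic. The phenyl group beside the reacting carbon should raise the barrier as well. It thought the contact between the acid and the carbonyl oxygen would lower the effective barrier. It also reasoned that this contact would stabilise the reference minimum.

B: And the bonds at the saddle point?

A: The forecaster reasoned that separated charge would be costly. It expected the proton to move in step with the new carbon-carbon bond, since neutralising O6 should pay for that bond. It expected C3-C5 to be formed but long. It expected H10 to be partly transferred, with H10-O10 stretched beyond a normal hydroxyl length.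

B: Did it commit to figures?

A: It guessed one value for the barrier and one length each for C3-C5 and H10-O10.

B: Then to the numbers. What stands behind them?

A: Counting starts at the two partners' complex, in gas-phase free energy (1 atm, 298 K, low modes after Grimme), save where noted. Behind both energies and geometries stands the neural network potential OrbMol v2.

B: How high is the step?

A: The calculation finds a barrier that comes to 12.4 kcal/mol. The blind guess of 14.0 kcal/mol for the barrier came out 1.6 kcal/mol too high. The reaction itself comes with a 1.0 kcal/mol reaction energy between the two end minima. The barrier belongs to one starting conformer.

B: What do the bonds around the new carbon-carbon contact show?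

A: Bond orders are Wiberg values, by GFN2-xTB. The saddle point has a C3-C5 bond order of 0.43 at the saddle and a C11-C5 bond order of 1.32. Beside these stand an N1-C11 bond order of 1.38 and an O6-C3 bond order of 1.41.

B: And the distance across C3-C5?

A: The product shows C3-C5 measuring 1.57 Å at the product end. The optimised saddle point shows C3-C5 at 1.97 Å in the transition structure. The forecast of 1.95 Å for C3-C5 came out 0.02 Å too short.

B: Where does that leave H10?

A: At H10 the saddle point has an H10-O10 bond order of 0.64 and an O6-H10 bond order of 0.19. By bond order the proton lags behind the new carbon-carbon bond, where the forecaster expected the two to move in step. The carboxyl group shows an O10-C4 bond order of 1.25. Setting the two distances at H10 side by side, O6-H10 at the transition state, 1.44 Å, is longer than H10-O10, 1.05 Å. The product shows O6-H10 measuring 0.99 Å at the product end.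

B: And H10-O10 in the reactants?

A: The reactants show H10-O10 at 0.98 Å in the path's first minimum. The saddle point shows H10-O10 at 1.05 Å in the transition state. The forecast of 1.20 Å for H10-O10 lay 0.15 Å too long. The potential was fitted to ωB97M-V with def2-TZVPD. To agree with DFT on similar steps, the energy of the saddle point was lowered by three tenths of a kcal/mol.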